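`CC(=O)[C:6](C)=[N+:1]=[N-:2].C[C:8]#[C:9]Br>>CC(=O)[C@@:6]1(C)[N:1]=[N:2][C:9](Br)=[C:8]1C`

`COC(=O)[C:6](C)=[N+:1]=[N-:2].C[C:8]#[C:9]Br>>COC(=O)[C@:6]1(C)[N:1]=[N:2][C:9](Br)=[C:8]1C`

Read from left to right, both reactions drawn here are of one class: each is a 1,3-dipolar cycloaddition of a diazo compound to an alkyne.

The single change between the two structures is the group on C6: the acetyl member carries an acetyl group there, and the methoxycarbonyl member a methoxycarbonyl group, whose carbonyl carbon bears a methoxy group in place of the methyl group of acetyl. In each member the diazo compound also has a methyl group on C6, and its chain of C6, N1 and N2 ends at the terminal N2. The alkyne is common to both members: a methyl group stands on C8 and a bromine atom on C9. In both reactions two bonds form, C6-C8 and N2-C9, and no bond is drawn as broken. C6-N1 drops to a single bond, and C8-C9, a triple bond in the alkyne, is a double bond in the product. The changed group stands directly on C6, an atom that receives one of the new bonds, and no bond to its carbonyl carbon is drawn as changing. Each product is a five-membered ring of C6, N1, N2, C9 and C8. Its C6 carries a methyl group and the group of that member, its C8 a methyl group, and its C9 the bromine atom.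

A gap is called only where it is larger than 1.0 kcal/mol; every barrier below is an electronic energy in the gas phase; the two barriers have one kind of zero: the separated molecules; both levels are asked on one set of geometries, optimised at B3LYP-D3(BJ)/def2-SVP.

The acetyl member's barrier stands at 19.8 kcal/mol and the methoxycarbonyl member's at 20.9 kcal/mol at M06-2X/def2-TZVP; the acetyl member's is the lower by 1.1 kcal/mol.

The barriers at ωB97M-V/def2-TZVP are 17.5 kcal/mol for the acetyl member and 18.5 kcal/mol for the methoxycarbonyl member; at 1.0 kcal/mol apart the two are too close to call.

The acetyl member's barrier moves by -2.3 kcal/mol from M06-2X/def2-TZVP to ωB97M-V/def2-TZVP, the methoxycarbonyl member's by -2.4 kcal/mol; with its sign, as the methoxycarbonyl member's barrier less the acetyl member's, the gap reads +1.1 kcal/mol and then +1.0 kcal/mol: a move of 0.1 kcal/mol.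

Over 329 counted pairs, made of 315 reactions of this class, a single barrier moves by a median of 1.7 kcal/mol, the gap of a pair by a median of 0.2 kcal/mol, signs left aside; eight of ten gaps keep within 0.5 kcal/mol; of the 252 pairs whose gap is called at M06-2X/def2-TZVP, the order is kept at ωB97M-V/def2-TZVP by 239, turned round by none and too close to call for 13; this pair is among those counted.

Turning to a further pair of the class, carry the gap over from M06-2X/def2-TZVP to ωB97M-V/def2-TZVP unchanged and allow 0.5 kcal/mol, which covers eight cases of ten; a single barrier is another matter: its median move, 1.7 kcal/mol, is at least twice the gap's, 0.2 kcal/mol; the 0.5 kcal/mol comes from the spread of the gaps' moves and holds nothing of the error of either level.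

For this pair the gap's move is 0.1 kcal/mol: within the 0.5 kcal/mol of eight in ten; the pair's order, called at M06-2X/def2-TZVP, comes too close to call at ωB97M-V/def2-TZVP.

How often such an estimate holds was counted on some computed cases of the class; for further cases it may hold less often.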